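Let us start with the bonds, class. In `c1c(C2CC2)[cH:8][cH:1][cH:11][c:5]1[O:6][CH2:4][CH:10]=[CH2:9]` the bond C11-C9 forms and the bond O6-C4 breaks, and you arrive at `C1=C(C2CC2)[CH:8]=[CH:1][C@H:11]([CH2:9][CH:10]=[CH2:4])[C:5]1=[O:6]`. Read the drawn structures along with me: C5-O6 rises to a double bond, C4-C10 rises to a double bond, and C10-C9 drops to a single bond. Which atoms make up the ring at the saddle point? They are C11, C5, O6, C4, C10 and C9, six of the eight labelled atoms, and the shape is a boat. C1 and C8 stand outside that ring.

How high is the barrier? And what do you mean when you say "the barrier"? Before any number you need a convention: unless something else is named, an energy here is an electronic energy at ωB97M-V/def2-TZVP on geometries from B3LYP-D3(BJ)/def2-SVP in the gas phase, and a barrier is counted from the reactant at its lowest located minimum. On those terms the saddle point has a barrier in electronic energy above the reactant at its lowest located minimum at ωB97M-V/def2-TZVP//B3LYP-D3(BJ)/def2-SVP in the gas phase that comes to 44.8 kcal/mol.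

Now walk through the kinds of energy. What does zero-point energy do? You get a barrier in electronic energy with zero-point energy above the reactant at its lowest located minimum at ωB97M-V/def2-TZVP//B3LYP-D3(BJ)/def2-SVP in the gas phase that comes to 43.0 kcal/mol. Next in line stands a barrier in enthalpy above the reactant at its lowest located minimum at ωB97M-V/def2-TZVP//B3LYP-D3(BJ)/def2-SVP in the gas phase that comes to 42.8 kcal/mol. With the entropy term included, the calculation finds a barrier in free energy (harmonic, 1 atm) above the reactant at its lowest located minimum at ωB97M-V/def2-TZVP//B3LYP-D3(BJ)/def2-SVP in the gas phase that comes to 43.7 kcal/mol.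

What is the treatment of low modes after Grimme? Each vibration's entropy is placed between that of a harmonic oscillator and that of a free rotor, closer to the rotor the softer the vibration is, while zero-point energy and enthalpy stay harmonic. Treated this way, the step shows a barrier in free energy (low modes after Grimme, 1 atm) above the reactant at its lowest located minimum at ωB97M-V/def2-TZVP//B3LYP-D3(BJ)/def2-SVP in the gas phase that comes to 43.4 kcal/mol. And the standard state? Changing it leaves you with a barrier in free energy (low modes after Grimme, 1 M) above the reactant at its lowest located minimum at ωB97M-V/def2-TZVP//B3LYP-D3(BJ)/def2-SVP in the gas phase that comes to 43.4 kcal/mol.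

Now keep the geometries and change the level. Side by side, with the saddle point and the minima on both sides kept as optimised at B3LYP-D3(BJ)/def2-SVP, the barrier in electronic energy above the reactant at its lowest located minimum in the gas phase comes to 37.8 kcal/mol at B3LYP-D3(BJ)/def2-SVP, 39.2 kcal/mol at B3LYP/6-31G(d), 36.3 kcal/mol at B3LYP-D3(BJ)/6-31G(d), 42.8 kcal/mol at ωB97X-D/6-311+G(d,p) and 44.8 kcal/mol at ωB97M-V/def2-TZVP. How does each stand against the geometry's own level? To begin, set against B3LYP-D3(BJ)/def2-SVP, B3LYP/6-31G(d)//B3LYP-D3(BJ)/def2-SVP raises the barrier, counted from the reactant at its lowest located minimum, by 1.4 kcal/mol, both in electronic energy in the gas phase. With the dispersion term kept, set against B3LYP-D3(BJ)/def2-SVP, B3LYP-D3(BJ)/6-31G(d)//B3LYP-D3(BJ)/def2-SVP lowers the barrier, counted from the reactant at its lowest located minimum, by 1.5 kcal/mol, both in electronic energy in the gas phase. Finally, set against B3LYP-D3(BJ)/def2-SVP, ωB97X-D/6-311+G(d,p)//B3LYP-D3(BJ)/def2-SVP raises the barrier, counted from the reactant at its lowest located minimum, by 5.0 kcal/mol, both in electronic energy in the gas phase.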